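The reactant `C[C@H:9]([O:2][CH:4]=O)[NH2:6]` carries three groups on the carbon C9: a methyl group, the amino nitrogen N6 and the oxygen O2. O2 in turn is bonded to the formyl carbon C4, which bears a hydrogen and a doubly bonded oxygen. The products are `C[CH:9]=[O:2]` and `O=[CH:4][NH2:6]`.

Which bonds have to change? N6-C4 forms. C4-O2 breaks, and C9-N6 breaks as well. In the drawn structures C9-O2 rises to a double bond. The reacting atoms N6, C9, O2 and C4 form a ring of four atoms at the transition state.

What would one expect from the structures alone? The forecaster reasoned that the lone pair on the nitrogen would attack the open formyl carbon. It reasoned that the growing tetrahedral character at that carbon would then let the ester carbon-oxygen bond stretch and give way. Only a freed oxygen, the forecaster thought, could push its electrons toward C9 and expel the nitrogen. The carbon-nitrogen cleavage was therefore expected to come behind the acyl cleavage, and the path was expected to run in two stages through one saddle point. The forecaster argued that the new bond to nitrogen would need to develop a good deal within the four-membered arrangement, so it expected a transition state roughly midway. It expected a barrier that would reflect the cost of the small ring, and it assumed that the methyl group would help only slightly.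

Two conventions are needed to follow the path. For the energies, the level is B3LYP-D3(BJ)/def2-SVP in the gas phase and the energies are given in electronic energy, unless something else is named; a barrier is counted from the minimum at the reactant end of the path. For the bonding, by bond order is meant the Wiberg bond order in the IAO basis, by charge the IAO charge.

Where do the atoms stand near the start of the stretch? The contact to watch is the one between the nitrogen and the formyl carbon, next to the two bonds that are to be given up: 26% into the stretch of the path in which the bonds change, the electronic energy at B3LYP-D3(BJ)/def2-SVP in the gas phase stands at 25.4 kcal/mol above the minimum at the reactant end of the path; N6-C4 is 2.02 Å long (bond order 0.23), C4-O2 is 1.46 Å long (0.85), C9-N6 is 1.47 Å long (0.98).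

Do the new bond and the ester bond go as a pair? In the calculation, along the path C4-O2 and N6-C4 change together.

How does the bond between C9 and the nitrogen stand relative to the ester bond? As to the sequence, the blind forecast that C4-O2 would change before C9-N6 along the path holds: along the path C4-O2 changes before C9-N6. On the number of stages the path answers plainly: the forecast that the path would run in two stages does not hold: along the path the bonds change in one stage.

Where does the top of the path lie? In the computed path the transition state comes at 63% of the stretch of the path in which the bonds change. The blind forecast that the transition state would be central holds: judged by how far the bond changes have come, the transition state is central.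

How high is that top? The path itself has a barrier in electronic energy above the minimum at the reactant end of the path at B3LYP-D3(BJ)/def2-SVP in the gas phase that comes to 46.6 kcal/mol. A single-point energy on the same geometries yields a barrier in electronic energy above the minimum at the reactant end of the path at ωB97M-V/def2-TZVP//B3LYP-D3(BJ)/def2-SVP in the gas phase that comes to 46.8 kcal/mol. Concerning the height, the blind forecast of 38.0 kcal/mol for the barrier in electronic energy above the minimum at the reactant end of the path at B3LYP-D3(BJ)/def2-SVP in the gas phase lies 8.6 kcal/mol under the calculated value.

What is left to look at beyond the saddle point? The two fragments are taking shape on the product side, and the thing to inspect is what remains of the links from C9 to nitrogen and from C4 to O2: 75% into the stretch of the path in which the bonds change, the electronic energy at B3LYP-D3(BJ)/def2-SVP in the gas phase stands at 40.2 kcal/mol above the minimum at the reactant end of the path; N6-C4 is 1.49 Å long (bond order 0.92), C4-O2 is 2.14 Å long (0.10), C9-N6 is 1.89 Å long (0.35).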